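Bonds to make and break in `CN=[C:1]=[N:7]C.N#Cc1cccc([C:8](=[O:3])[OH:2])c1>>C/N=[C:1](/[NH:7]C)[O:3][C:8](c1cccc(C#N)c1)=[O:2]`: N7-H2 forms, C1-O3 forms, O2-H2 breaks. The step drawn here, read from left to right, is an addition of a carboxylic acid to a carbodiimide over a ring of six, giving the O-acylisourea. Reading the drawing: H2 leaves O2 and ends up on N7, while O3 attaches to C1, the central carbon of the carbodiimide. On the acid side, C8-O2 rises to a double bond and O3-C8 drops to a single bond. On the other side, N7-C1 drops to a single bond, and C1 keeps its double bond to the other nitrogen. The methyl groups and the cyano group on the ring are spectators in the drawing, with none of their bonds changing.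

Open questions for myself: how high is the saddle point between these two ends? How far does that height move when I change the kind of energy? And how far when I change the point where the count starts?

Convention for these notes: energies are given in electronic energy at ωB97M-V/def2-TZVP//B3LYP-D3(BJ)/def2-SVP in the gas phase, unless something else is named, and a barrier is counted from the separated molecules. Start with the bare number: the calculation has a barrier of 3.8 kcal/mol in electronic energy above the separated molecules at ωB97M-V/def2-TZVP//B3LYP-D3(BJ)/def2-SVP in the gas phase. Adding zero-point energy, the step shows a barrier of 3.3 kcal/mol in electronic energy with zero-point energy above the separated molecules at ωB97M-V/def2-TZVP//B3LYP-D3(BJ)/def2-SVP in the gas phase. Enthalpy is next, with a barrier of 3.0 kcal/mol in enthalpy above the separated molecules at ωB97M-V/def2-TZVP//B3LYP-D3(BJ)/def2-SVP in the gas phase. Free energy with harmonic vibrations comes to a barrier of 14.9 kcal/mol in free energy (harmonic, 1 atm) above the separated molecules at ωB97M-V/def2-TZVP//B3LYP-D3(BJ)/def2-SVP in the gas phase. The treatment of low modes after Grimme gives each vibration an entropy between that of a harmonic oscillator and that of a free rotor, closer to the rotor the softer the vibration, while zero-point energy and enthalpy stay harmonic. With that treatment the step shows a barrier of 16.1 kcal/mol in free energy (low modes after Grimme, 1 atm) above the separated molecules at ωB97M-V/def2-TZVP//B3LYP-D3(BJ)/def2-SVP in the gas phase. Switching the standard state, the harmonic treatment gives a barrier of 13.0 kcal/mol in free energy (harmonic, 1 M) above the separated molecules at ωB97M-V/def2-TZVP//B3LYP-D3(BJ)/def2-SVP in the gas phase. The same switch with low modes after Grimme gives a barrier of 14.2 kcal/mol in free energy (low modes after Grimme, 1 M) above the separated molecules at ωB97M-V/def2-TZVP//B3LYP-D3(BJ)/def2-SVP in the gas phase.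

Now the zero. Everything so far counts from the separated molecules. The two partners can also form a complex, and that complex is a second place to start. Counted from there, the step shows a barrier of 14.9 kcal/mol in electronic energy above the complex of the two partners at ωB97M-V/def2-TZVP//B3LYP-D3(BJ)/def2-SVP in the gas phase. For free energy with low modes after Grimme, the same zero gives a barrier of 14.5 kcal/mol in free energy (low modes after Grimme, 1 atm) above the complex of the two partners at ωB97M-V/def2-TZVP//B3LYP-D3(BJ)/def2-SVP in the gas phase. How far apart do the two zeros lie? Counted from the complex of the two partners the barrier in electronic energy at B3LYP-D3(BJ)/def2-SVP in the gas phase is 15.2 kcal/mol higher than counted from the separated molecules. One caution: in a basis of this size each partner borrows the other's basis functions once the two are close, which lowers the complex and the transition state by a few kcal/mol against the separated molecules (basis-set superposition).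

For where the step leads, the zero moves again, to the minimum at the reactant end of the path. The path has a reaction energy in electronic energy between the minima at the two ends of the path at ωB97M-V/def2-TZVP//B3LYP-D3(BJ)/def2-SVP in the gas phase that comes to -7.4 kcal/mol. The same path has a reaction energy in electronic energy between the minima at the two ends of the path at B3LYP-D3(BJ)/def2-SVP in the gas phase that comes to -5.5 kcal/mol.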